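We begin with the rings: a benzimidazole with a chlorine on its benzene part and an amino group on its imidazole part, and at the far end a cyclohexane ring, the two joined through one open chain. Here it is on the board: `CC[C@H](n1c(N)nc2cc(Cl)ccc21)[CH2:3][C:6](=[O:1])[N:2]([CH3:4])[CH2:5]C1CCCCC1`. We follow the chain out from the ring nitrogen. First comes a carbon bearing an ethyl group, then the methylene C3, then the carbonyl carbon C6 with its oxygen O1, then N2. On N2 sit the methyl carbon C4 and the methylene C5, and C5 carries the cyclohexane ring. What happens here is a rotation around the bond from carbon to nitrogen of a tertiary amide. The bond C6-N2 is our moving part, with O1 and C3 at one end and C4 and C5 at the other. Both energies and geometries were computed with a neural network potential, OrbMol v2.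

The drawing leaves us with questions. Which group faces O1 at the start, and which at the finish? How far does C6-N2 stretch on the way over? Does N2 keep its bonds in one plane at the top? What happens to the other bonds on C6? What does the crossing cost, and does either end lie below the other?

Before the turn C5 stands on the side of O1, and after the turn C4 does. Now we read the angles. The dihedral angle O1-C6-N2-C4 passes from about 175° before the turn to 69° at the transition state and to about 0° after the turn. The torsion angle O1-C6-N2-C5 reads -52° in the transition structure, against about 5° before the turn and about 180° after the turn. At the saddle point C5 and C4 straddle the carbonyl plane and lean toward O1. Next we turn to the moving bond. C6-N2 stands at 1.44 Å at the saddle, against 1.35 Å before the turn and 1.35 Å after the turn. The total of the bond angles around N2 is 359° before the turn, about 330° at the transition state and 360° after the turn. We finish the geometry with the two remaining bonds on C6. C6-O1 goes from 1.23 Å before the turn to 1.21 Å in the transition state and to 1.23 Å after the turn. C6-C3 moves from 1.52 Å before the turn to 1.51 Å at the saddle and to 1.52 Å after the turn. OrbMol v2 was fitted to ωB97M-V in def2-TZVPD. We now write the energies on the board. Values are gas-phase electronic energy, counted from the starting minimum. The crossing takes a barrier of 16.4 kcal/mol. The path was traced from a single initial conformer. End minus start is 0.0 kcal/mol, too little to call one the lower. Just one of the two paths over the top was followed.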